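The forecaster judged this step from its structures, the bonds that change, the level and the medium alone, and it saw no number of the calculation. The step as drawn is `CC(=O)[C:9]#[N+:6][N-:2]C.CS[C:3]#[CH:7]>>CS[c:3]1[n:2](C)[n:6][c:9](C(C)=O)[cH:7]1`. The step drawn here, read from left to right, is a 1,3-dipolar cycloaddition of a nitrile imine to an alkyne. Partner A is `C[N-:2][N+:6]#[C:9]C(C)=O`, which bears N2, N6 and C9, and partner B is `[CH:7]#[C:3]SC`, which bears C3 and C7.

The drawing fixes the connections. In partner A a chain runs from N2 through N6 to C9: N2 carries a methyl group and a formal negative charge, N6 carries a formal positive charge, and C9 carries an acetyl group and is triple-bonded to N6. In partner B, C3 is triple-bonded to C7, C3 carries a methylthio group, and C7 carries a hydrogen. Two bonds form, C9-C7 and N2-C3, and they close the ring. The product has a five-membered ring of N2, N6, C9, C7 and C3, and each substituent stays on its atom. Neither C9-N6 nor C7-C3 remains a triple bond in the product.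

The forecaster reasoned that the acetyl group on C9 would withdraw electron density and make partner A a good electron acceptor, with C9 its most electrophilic site. It reasoned that the methylthio group on C3 would donate into the triple bond and place the largest occupied orbital coefficient on C7, which would become the nucleophilic end. The strongest interaction should then run between C9 and C7. The forecaster expected C9-C7 to be the shorter of the two new bonds at the transition state, and N2-C3 should stay the longer one. The forecaster judged that the good match, the reactivity of the dipole and the strong exothermicity would place the transition state early on the path. The forecaster guessed the barrier above the complex of the two partners from the same match and reactivity.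

Now the calculation. The level is ωB97M-V/def2-TZVP//B3LYP-D3(BJ)/def2-SVP in the gas phase, the energies are given in electronic energy and a barrier is counted from the complex of the two partners, unless something else is named. By bond order is meant the Wiberg bond order in the IAO basis, by charge the IAO charge, at B3LYP-D3(BJ)/def2-SVP. Between its two ends, the path runs in one stage.

The first question concerns the geometry of the saddle point. The optimised structure has C9-C7 at 2.23 Å at the transition state. The forecast of 2.15 Å for C9-C7 is 0.08 Å shorter than the calculated value and counts as a hit. The nitrogen end of the new ring shows N2-C3 at 2.70 Å. The forecast of 2.45 Å for N2-C3 is 0.25 Å shorter than the calculated value. The ring closes with C9-C7 at 1.42 Å at the product end of the path and N2-C3 at 1.37 Å.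

How much bonding exists at the saddle point? The new contacts carry a C9-C7 bond order of 0.21 at the transition state and an N2-C3 bond order of 0.09. Among the bonds already present in the partners stand an N6-N2 bond order of 1.54, a C9-N6 bond order of 1.96 and a C7-C3 bond order of 2.60. C9-C7 stands at 16% of its change in bond order, and N2-C3 stands at 8% of its change in bond order. The two forming bonds have made 12% of their change in bond order on average. On the position of the saddle point along the path, the blind forecast that the transition state would be early holds: the saddle point is early.

How do the frontier orbitals of the two molecules stand? Partner A has the HOMO of partner A at -6.5 eV at B3LYP-D3(BJ)/def2-SVP and the LUMO of partner A at -1.6 eV at B3LYP-D3(BJ)/def2-SVP. Partner B has the HOMO of partner B at -6.2 eV at B3LYP-D3(BJ)/def2-SVP and the LUMO of partner B at -0.1 eV at B3LYP-D3(BJ)/def2-SVP. The gap from the HOMO of partner B to the LUMO of partner A at B3LYP-D3(BJ)/def2-SVP, 4.6 eV, is smaller than the gap from the HOMO of partner A to the LUMO of partner B at B3LYP-D3(BJ)/def2-SVP, 6.4 eV.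

What does it cost the two molecules to take up their shapes at the saddle point, and what do they receive in return? The electronic distortion energy of partner A at B3LYP-D3(BJ)/def2-SVP in the gas phase, 11.4 kcal/mol, is larger than that of partner B, 1.7 kcal/mol. Against that cost stands an electronic interaction energy of -13.3 kcal/mol between the two distorted partners at the transition state at B3LYP-D3(BJ)/def2-SVP in the gas phase.

What separates the two ends of the path? The calculation arrives at a reaction energy of -111.6 kcal/mol in electronic energy between the minima at the two ends of the path at ωB97M-V/def2-TZVP//B3LYP-D3(BJ)/def2-SVP in the gas phase.

How high is the climb from the complex? Keeping the structures of the saddle point and of the minima on both sides as B3LYP-D3(BJ)/def2-SVP gave them, the barrier in electronic energy above the complex of the two partners in the gas phase is 6.8 kcal/mol at B3LYP-D3(BJ)/def2-SVP, 6.7 kcal/mol at B3LYP/6-31G(d), 9.0 kcal/mol at M06-2X/6-31G(d), 9.6 kcal/mol at ωB97X-D/def2-SVP and 9.8 kcal/mol at ωB97M-V/def2-TZVP. The blind forecast of 12.0 kcal/mol for the barrier in electronic energy above the complex of the two partners at ωB97M-V/def2-TZVP//B3LYP-D3(BJ)/def2-SVP in the gas phase lies 2.2 kcal/mol over the calculated value.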